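Look at what the drawn structures carry on their reacting atoms. In `O=[C:3]=[CH:1]Cl` a chlorine sits on C1, and C1 is double-bonded to C3, which carries an oxygen. And the other molecule? In `CO[CH:6]=[C:5]=O` a methoxy group sits on C6, next to C5, which carries the second oxygen. The step drawn here, read from left to right, is a [2+2] cycloaddition of two ketenes to a cyclobutane-1,3-dione. You can see what has to change: C1-C5 and C3-C6 form, while C1-C3 and C6-C5 each drop to a single bond.

What might you guess from this alone? The forecaster reasoned that the methoxy group would push density onto C6, which is probably mistaken: methoxy donates toward the far carbon, C5, and the push onto C6 comes from the ketene oxygen. It expected the chlorine to leave C3 as the most electrophilic site. The forecaster judged that this matching should ease the barrier, but that two pi systems would still have to be distorted into a four-membered geometry. The forecaster argued that trading two carbon-carbon pi bonds for two sigma bonds would be strongly favorable, and that the ring should pay some of it back.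

Now turn to the calculation, with one convention settled: what follows is electronic energy at ωB97M-V/def2-TZVP on geometries from B3LYP-D3(BJ)/def2-SVP in the gas phase wherever nothing else is named, with each barrier counted from the separated molecules. How high is the saddle point? The calculation gives a 12.2 kcal/mol barrier in electronic energy above the separated molecules at ωB97M-V/def2-TZVP//B3LYP-D3(BJ)/def2-SVP in the gas phase. The blind forecast of 22.0 kcal/mol for the barrier in electronic energy above the separated molecules at ωB97M-V/def2-TZVP//B3LYP-D3(BJ)/def2-SVP in the gas phase lies 9.8 kcal/mol over the calculated value. Across the whole step you meet a reaction energy in electronic energy between the separate, relaxed molecules of the two sides at ωB97M-V/def2-TZVP//B3LYP-D3(BJ)/def2-SVP in the gas phase that comes to -36.0 kcal/mol. The blind forecast of -30.0 kcal/mol for the reaction energy in electronic energy between the separate, relaxed molecules of the two sides at ωB97M-V/def2-TZVP//B3LYP-D3(BJ)/def2-SVP in the gas phase lies 6.0 kcal/mol over the calculated value.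

Is that the only number you can call the barrier? Keep the same saddle point and change the kind of energy. With zero-point energy you have a 13.4 kcal/mol barrier in electronic energy with zero-point energy above the separated molecules at ωB97M-V/def2-TZVP//B3LYP-D3(BJ)/def2-SVP in the gas phase. With enthalpy you have a 12.7 kcal/mol barrier in enthalpy above the separated molecules at ωB97M-V/def2-TZVP//B3LYP-D3(BJ)/def2-SVP in the gas phase. The next kind is free energy, where the harmonic treatment gives a 26.1 kcal/mol barrier in free energy (harmonic, 1 atm) above the separated molecules at ωB97M-V/def2-TZVP//B3LYP-D3(BJ)/def2-SVP in the gas phase.

What does the treatment of low modes after Grimme do? It places each vibration's entropy between that of a harmonic oscillator and that of a free rotor, the softer the vibration the closer to the rotor, while the vibrational terms other than entropy stay harmonic. That treatment yields a 26.4 kcal/mol barrier in free energy (low modes after Grimme, 1 atm) above the separated molecules at ωB97M-V/def2-TZVP//B3LYP-D3(BJ)/def2-SVP in the gas phase. Then change the standard state: you arrive at a 24.2 kcal/mol barrier in free energy (harmonic, 1 M) above the separated molecules at ωB97M-V/def2-TZVP//B3LYP-D3(BJ)/def2-SVP in the gas phase, or, with the soft modes treated as just described, a 24.5 kcal/mol barrier in free energy (low modes after Grimme, 1 M) above the separated molecules at ωB97M-V/def2-TZVP//B3LYP-D3(BJ)/def2-SVP in the gas phase.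

What if you keep the geometries and change the level? The barrier in electronic energy above the separated molecules in the gas phase, always with the saddle point and the minima on both sides as optimised at B3LYP-D3(BJ)/def2-SVP, comes to 5.4 kcal/mol at B3LYP-D3(BJ)/def2-SVP, 4.5 kcal/mol at B3LYP-D3(BJ)/6-31G(d), 8.4 kcal/mol at B3LYP-D3(BJ)/def2-TZVP, 10.0 kcal/mol at M06-2X/6-311+G(d,p) and 12.2 kcal/mol at ωB97M-V/def2-TZVP. Now compare each with the level that made the geometries. In electronic energy in the gas phase, the change from B3LYP-D3(BJ)/def2-SVP to B3LYP-D3(BJ)/6-31G(d)//B3LYP-D3(BJ)/def2-SVP moves the barrier, counted from the separated molecules, by 0.9 kcal/mol, which counts as about the same. In electronic energy in the gas phase, the change from B3LYP-D3(BJ)/def2-SVP to B3LYP-D3(BJ)/def2-TZVP//B3LYP-D3(BJ)/def2-SVP raises the barrier, counted from the separated molecules, by 3.0 kcal/mol. In electronic energy in the gas phase, the change from B3LYP-D3(BJ)/def2-SVP to M06-2X/6-311+G(d,p)//B3LYP-D3(BJ)/def2-SVP raises the barrier, counted from the separated molecules, by 4.6 kcal/mol.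

Last, put a continuum around the molecules. Going from the gas phase to a conductor-like polarizable continuum model of toluene at B3LYP-D3(BJ)/def2-SVP, in electronic energy, lowers the barrier, counted from the separated molecules, by 2.0 kcal/mol, and going from the gas phase to the SMD (solvation model based on density) continuum model of toluene at B3LYP-D3(BJ)/def2-SVP, in electronic energy, lowers the barrier, counted from the separated molecules, by 1.9 kcal/mol. Going from the gas phase to a conductor-like polarizable continuum model of acetonitrile at B3LYP-D3(BJ)/def2-SVP, in electronic energy, lowers the barrier, counted from the separated molecules, by 3.9 kcal/mol, and going from the gas phase to the SMD (solvation model based on density) continuum model of acetonitrile at B3LYP-D3(BJ)/def2-SVP, in electronic energy, lowers the barrier, counted from the separated molecules, by 4.0 kcal/mol.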